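Start with the groups on and next to the reacting atoms: `CCS[C:4]([O:3][CH2:5][CH:6]=[CH2:2])=[S:7]>>CCS[C:4](=[O:3])[S:7][CH2:2][CH:6]=[CH2:5]`. As drawn, from left to right, this step is a [3,3] rearrangement of an O-allylic thiono compound to the S-allylic thiolo compound, drawn as one step. What do you find on the left? A dithiocarbonate: C4 carries an ethylthio group, a single bond to O3 and a double bond to S7, and O3 carries an allyl group through its methylene carbon C5, with C6 next and C2 as the terminal alkene carbon. What do you find on the right? An isomeric dithiocarbonate: C4 is a carbonyl carbon bearing two sulfur atoms, and the allyl group stands on S7 through C2, with C5 as its terminal alkene carbon. Beyond C6, C2 and C5 carry hydrogens alone. Which bonds are new and which are gone? S7-C2 forms and O3-C5 breaks. C4-O3 rises to a double bond, S7-C4 drops to a single bond, C5-C6 rises to a double bond, and C6-C2 drops to a single bond. One set of geometries, optimised at B3LYP-D3(BJ)/def2-SVP, serves both levels; reaction energies are differences between the reactant and the product, each at its lowest located minimum; the energies are electronic, in the gas phase. The reaction energy of this step is -14.1 kcal/mol at B3LYP-D3(BJ)/def2-SVP, -15.4 kcal/mol at ωB97M-V/def2-TZVP: a shift of -1.3 kcal/mol. For this class (344 counted steps), shifts run from -1.9 kcal/mol to -0.8 kcal/mol in eight cases of ten, with a median of -1.3 kcal/mol; this step is among those counted and lies inside that span. For a further step of this class, the estimate of the reaction energy at ωB97M-V/def2-TZVP is the value at B3LYP-D3(BJ)/def2-SVP less 1.3 kcal/mol, usually to within 0.6 kcal/mol, that span's farthest reach from its median; such a margin covers the move from one level to the other and says nothing of the error left at the second. Worked on this step, -14.1 kcal/mol less 1.3 kcal/mol makes -15.4 kcal/mol: the value at ωB97M-V/def2-TZVP, to the tenth.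

How often such an estimate holds was counted on some computed cases of the class; for further cases it may hold less often.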